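`CCOC(=O)[C:6]1=[CH:4][O:5][C:9]1(C)C`

Two methyl groups sit on C9, an ethyl ester group sits on C6, and C4 carries a single hydrogen in the reaction as drawn, `CCOC(=O)[C:6]1=[CH:4][O:5][C:9]1(C)C>>CCOC(=O)[C:6]([CH:4]=[O:5])=[C:9](C)C`. The starting molecule is a small cyclic ether: a four-membered ring of three carbons and one oxygen, with a carbon-carbon double bond inside the ring. The two ends of that double bond are C6 and C4. The ester carbonyl carbon is attached straight to C6, and the ring oxygen O5 is attached to C4, next to the hydrogen. The other neighbour of O5 is C9, a ring carbon that bears no hydrogen and is joined to C6. This step involves the one molecule alone, with no second partner. O5-C9 breaks and the ring opens. O5-C4 rises to a double bond, which makes C4 an aldehyde carbon with its hydrogen. C4-C6 drops to a single bond, and C6-C9 rises to a double bond. The product is an open chain in which C6 bears the aldehyde carbon and the ester group side by side, and C9 is now an alkene carbon holding its two methyl groups.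

This reaction's class has a card (the numbers of one class's reactions, counted together), which rests on 58 reactions of our own computing; each is, as drawn, a four-electron ring opening of a 2H-oxete; without exception they start from 2H-oxete, 3-methyl-2H-oxete, or a 2,2-dimethyl-2H-oxete with a group at position 3. A barrier counts from the minimum at the reactant end of the path; all energies are electronic, at ωB97M-V/def2-TZVP//B3LYP-D3(BJ)/def2-SVP in the gas phase. On the card the middle eight tenths of the barriers run from 25.6 kcal/mol to 30.1 kcal/mol, around a median of 27.9 kcal/mol. As an estimate for a member left out, the median of the others has a mean absolute error of 1.4 kcal/mol; for 76% of the members it lies within two kcal/mol. For this reaction the estimate, the median of the other members, is 28.0 kcal/mol. Computed, this reaction's barrier comes to 23.7 kcal/mol. The range of eight in ten of the card's barriers has this one under its lower end. The estimate is 4.3 kcal/mol too high; this miss is larger than the card's mean error, 1.4 kcal/mol. At the saddle point, the card has O5-C9 between 2.06 Å and 2.12 Å in eight of ten reactions and estimates 2.09 Å; calculated: 2.12 Å.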